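`CC(=O)O[C@@:2]1(C)[C:4](=O)[CH:9]=[C:8]1C`

As drawn, the four-membered ring of the reactant holds a carbon, C2, that bears both an acetoxy group and a methyl group. C2 is bonded to the ring carbonyl carbon C4 on one side and to C8 on the other. C8 carries a second methyl group and is joined by the ring double bond to C9, which bears one hydrogen and is bonded to C4. The reaction is `CC(=O)O[C@@:2]1(C)[C:4](=O)[CH:9]=[C:8]1C>>CC(=O)O/[C:2](C)=[C:8](\C)[CH:9]=[C:4]=O`. Reading across the arrow, C4-C2 breaks and the ring is lost. C4-C9 rises to a double bond, C8-C2 rises to a double bond, and C9-C8 drops to a single bond. As drawn, from left to right, this step is an electrocyclic ring opening of a cyclobutenone to a vinylketene.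

How high is the saddle point of this step, and how far does that number differ from level to level? On which side of zero does the reaction energy lie at each level? The saddle point and the minima on both sides were optimised at B3LYP-D3(BJ)/def2-SVP, and each further level is a single point on those structures. The level is B3LYP-D3(BJ)/def2-SVP in the gas phase and the energies are given in electronic energy, unless something else is named; a barrier is counted from the reactant at its lowest located minimum. For this step the calculation gives a 25.5 kcal/mol barrier in electronic energy above the reactant at its lowest located minimum at B3LYP-D3(BJ)/def2-SVP in the gas phase. Its two sides are separated by a reaction energy of -0.6 kcal/mol in electronic energy between the separate, relaxed molecules of the two sides at B3LYP-D3(BJ)/def2-SVP in the gas phase.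

The next two levels share one functional and differ in basis set. What does the step show with the first of them? It carries a 28.7 kcal/mol barrier in electronic energy above the reactant at its lowest located minimum at M06-2X/6-311+G(d,p)//B3LYP-D3(BJ)/def2-SVP in the gas phase. Its two sides stand apart by a reaction energy of 0.8 kcal/mol in electronic energy between the separate, relaxed molecules of the two sides at M06-2X/6-311+G(d,p)//B3LYP-D3(BJ)/def2-SVP in the gas phase. Going from B3LYP-D3(BJ)/def2-SVP to M06-2X/6-311+G(d,p)//B3LYP-D3(BJ)/def2-SVP, in electronic energy in the gas phase, raises the barrier, counted from the reactant at its lowest located minimum, by 3.2 kcal/mol. And with the second? The step carries a 28.2 kcal/mol barrier in electronic energy above the reactant at its lowest located minimum at M06-2X/def2-TZVP//B3LYP-D3(BJ)/def2-SVP in the gas phase. For its two sides the figure is a reaction energy of -0.8 kcal/mol in electronic energy between the separate, relaxed molecules of the two sides at M06-2X/def2-TZVP//B3LYP-D3(BJ)/def2-SVP in the gas phase. Going from B3LYP-D3(BJ)/def2-SVP to M06-2X/def2-TZVP//B3LYP-D3(BJ)/def2-SVP, in electronic energy in the gas phase, raises the barrier, counted from the reactant at its lowest located minimum, by 2.7 kcal/mol.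

The two remaining levels name other functionals and share a basis set. What do the same structures give with the first of them? The opening of the ring has a 27.2 kcal/mol barrier in electronic energy above the reactant at its lowest located minimum at PBE0-D3(BJ)/def2-TZVP//B3LYP-D3(BJ)/def2-SVP in the gas phase. Its two sides come out with a reaction energy of 1.9 kcal/mol in electronic energy between the separate, relaxed molecules of the two sides at PBE0-D3(BJ)/def2-TZVP//B3LYP-D3(BJ)/def2-SVP in the gas phase. Going from B3LYP-D3(BJ)/def2-SVP to PBE0-D3(BJ)/def2-TZVP//B3LYP-D3(BJ)/def2-SVP, in electronic energy in the gas phase, raises the barrier, counted from the reactant at its lowest located minimum, by 1.7 kcal/mol. What remains is the last level. On the same geometries the step has a 29.7 kcal/mol barrier in electronic energy above the reactant at its lowest located minimum at ωB97X-D/def2-TZVP//B3LYP-D3(BJ)/def2-SVP in the gas phase. The two sides of the step have a reaction energy of 2.0 kcal/mol in electronic energy between the separate, relaxed molecules of the two sides at ωB97X-D/def2-TZVP//B3LYP-D3(BJ)/def2-SVP in the gas phase. Going from B3LYP-D3(BJ)/def2-SVP to ωB97X-D/def2-TZVP//B3LYP-D3(BJ)/def2-SVP, in electronic energy in the gas phase, raises the barrier, counted from the reactant at its lowest located minimum, by 4.2 kcal/mol.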